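In the labelled reaction `C[C:3]#[N+:5][N-:9]c1ccccc1.C[CH:8]=[CH2:6]>>C[C:3]1=[N:5][N:9](c2ccccc2)[CH2:6][C@H:8]1C`, a methyl group stands on C3 and a phenyl ring on N9, and the formal charges lie on N5 (positive) and N9 (negative). On the alkene side, a methyl group stands on C8, and C6 is a methylene end. The step drawn here, read from left to right, is a 1,3-dipolar cycloaddition of a nitrile imine to an alkene. Two bonds form, C3-C8 and N9-C6. N5 stands between C3 and N9, so the alkene carbons add across the two outer atoms of a three-atom chain. C8-C6, double in the alkene, drops to a single bond, and C3-N5, drawn triple on the left, is drawn double on the right. The drawn product contains a five-membered ring of three carbons and two nitrogens and carries no formal charges. The two ends of the alkene differ, and the drawing fixes which end goes where: C8 is joined to C3, and C6 to N9. The two methyl groups therefore stand on neighbouring ring atoms, and C8 is a stereocentre. In the ring, N5 stays bonded to C3 and to N9, and the methyl group of C3 and the phenyl ring of N9 stay in place. Still open are where the transition state lies, how high it stands and how far the forming bonds have come there.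

Read every energy as electronic energy at B3LYP-D3(BJ)/def2-SVP in the gas phase unless the sentence names something else, and every barrier as measured from the complex of the two partners. By bond order is meant the Wiberg bond order in the IAO basis, by charge the IAO charge. The bonds to look at along the path are C3-C8 and N9-C6. At 25% of the stretch of the path in which the bonds change the electronic energy at B3LYP-D3(BJ)/def2-SVP in the gas phase is 8.0 kcal/mol above the complex of the two partners, with C3-C8 at 2.36 Å (bond order 0.20), N9-C6 at 2.49 Å (0.17). Where does the transition state lie? The transition state lies at 29% of the stretch of the path in which the bonds change. How high does it stand? The climb comes out as an 8.0 kcal/mol barrier above the complex of the two partners, in electronic energy at B3LYP-D3(BJ)/def2-SVP in the gas phase. Beside it stands a 10.4 kcal/mol barrier above the complex of the two partners, in electronic energy at ωB97M-V/def2-TZVP//B3LYP-D3(BJ)/def2-SVP in the gas phase. How far have the two forming bonds come at the transition state? The two forming bonds have made 22% of their change in bond order at the transition state, on average: by that measure (under 40% early, over 60% late) it is early; where it lies on the way, in per cent of the stretch, is another measure. The path has a single stage.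

The atoms to look at next are again C3 and C8, N9 and C6, the pairs that close the ring. At 99% of the stretch of the path in which the bonds change the electronic energy at B3LYP-D3(BJ)/def2-SVP in the gas phase is 42.3 kcal/mol below the complex of the two partners, with C3-C8 at 1.55 Å (bond order 0.96), N9-C6 at 1.66 Å (0.88). The path goes on beyond the point at 99% of that stretch: the energy there is still 16.7 kcal/mol above the minimum at the product end of the path. The calculation gives a -59.0 kcal/mol reaction energy between the minima at the two ends of the path, in electronic energy at B3LYP-D3(BJ)/def2-SVP in the gas phase.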